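How high is the barrier for the ring of this amide to leave its resting shape?

`CC(=O)N1CC[C@H]2[C@@H]1CC[N:5]2[C@H:3]1[CH2:7][CH2:6][CH2:4][C@@H:2]([NH:1]C(=O)c2cc3c(F)ccc(C)c3[nH]2)[CH2:8]1`

The moving ring runs C3-C7-C6-C4-C2-C8 and closes back on C3. The step is a cyclohexane ring passing out of its chair. C3 carries N5, a nitrogen of a fused pair of pyrrolidine rings whose other nitrogen bears an acetyl group, and C2 carries N1, the amide nitrogen that leads through a carbonyl to an indole with fluorine and a methyl group on its benzene ring. C8 stands between C2 and C3. Both geometries and energies were computed with a neural network potential named OrbMol v2.

The forecaster, working from the drawing alone, saw N5 and N1 as a cis pair across C8 and took the starting chair as a comfortable reference with no axial burden to shed. Leaving it was therefore thought to cost about what it costs the parent ring. The barrier was placed in the half-chair-like region, where eclipsing builds up, and the branching at C2 and C3, with N5 especially hindered, was judged to add some resistance. Against that, the substituents could stay roughly pseudo-equatorial while C6 and C7 did most of the moving, and the forecaster settled only slightly above the parent value. At the far end, the cis pair could tilt together and let the amide hydrogen on N1 approach the lone pair of N5, and even a partial hydrogen bond of that kind was judged able to offset some strain. The end was accordingly placed slightly below the parent value, with the acetyl and indole groups as spectators.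

From the chair the ring moves to a twist-boat. The chair is the one in which N5 on C3 is equatorial and N1 on C2 is equatorial. The measure is gas-phase electronic energy, from the starting minimum. The computation shows a climb of 11.6 kcal/mol to the saddle point. A single starting conformer stands behind the barrier. For the barrier the guess was 10.8 kcal/mol, 0.8 kcal/mol too low. The end lies 6.0 kcal/mol above the start. The forecast of 5.0 kcal/mol for end minus start turned out 1.0 kcal/mol too low. The profile also holds a barrier of 5.6 kcal/mol for the way back. The potential aims to copy ωB97M-V/def2-TZVPD. The ring's puckering amplitude goes from 0.58 Å in the chair to 0.60 Å in the transition structure and to 0.79 Å in the twist-boat. The step ends short of the other chair, which was not computed.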